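Which bonds change in the step `[H]/N=[CH:3]/[CH3:7].O=C[CH:2]=[CH2:8]>>N=[C:3]=[CH2:7].O=C[CH2:2][CH3:8]`, and what correction does its barrier take? In the imine `[H]/N=[CH:3]/[CH3:7]`, C3 carries H3 and a double bond to a nitrogen that bears one hydrogen, and next to C3 stands the methyl carbon C7, with H7 among its three hydrogens. In the unsaturated aldehyde `[CH2:8]=[CH:2]C=O`, C2 carries the formyl group and one hydrogen and is double-bonded to C8, a methylene end. Sorted by what happens to the bonds, this step stands with steps that start from two molecules, from a public data set, recomputed at one level, in which likewise two carbon-hydrogen bonds form, two carbon-hydrogen bonds break, a carbon-carbon single bond becomes a double bond and a carbon-carbon double bond becomes a single bond. The class takes in which changing bonds share an atom and leaves out all else in a structure; in size the members go up to 10 non-hydrogen atoms.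

The imine gives up two hydrogens and the aldehyde takes both. C3-H3 breaks and H3-C2 forms at the carbon that bears the formyl group. C7-H7 breaks and H7-C8 forms at the methylene end. C7-C3 rises to a double bond, and C2-C8 drops to a single bond. At the saddle point the reacting atoms C3, H3, C2, C8, H7 and C7 form a ring of six atoms. New in the ketenimine `[CH2:7]=[C:3]=N` is the double bond to C7, which leaves C3 with two double bonds and no hydrogen. New in the saturated aldehyde `[CH3:8][CH2:2]C=O` are the second hydrogen on C2 and the third on C8, now a methyl carbon.

In this class two molecules meet at the saddle point; level, geometries and harmonic frequencies: B3LYP-D3(BJ)/def2-SVP; ideal gases, 298.15 K, 1 atm each; barriers count from the separated molecules. The Gibbs free energy of activation is the electronic barrier plus the changes in zero-point energy and thermal enthalpy, plus the entropy term, which is minus the temperature times the change in entropy. This step has an electronic barrier of 50.2 kcal/mol; in free energy it stands at 58.0 kcal/mol: a correction of +7.8 kcal/mol. By itself the entropy term is +12.4 kcal/mol: two molecules that moved freely are one unit at the saddle point, and that motion is now vibration. 74 of this class's steps give a median correction of +8.1 kcal/mol; their middle four fifths span +7.2 kcal/mol to +9.0 kcal/mol; the step told here lies inside that range. The rule to carry over: electronic barrier plus 8.1 kcal/mol gives the barrier in free energy, within 0.9 kcal/mol for at least four in five counted steps. 50.2 kcal/mol plus 8.1 kcal/mol makes 58.3 kcal/mol; computed: 58.0 kcal/mol; the gap, 0.3 kcal/mol, lies inside the margin. With the geometries unchanged, a better level, ωB97M-V/def2-TZVP, gives this step an electronic barrier of 60.7 kcal/mol.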